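`[NH2:7][O:8][CH2:6][NH2:5]`

Three bonds carry this step: N5-H7 forms, C6-N5 breaks and N7-H7 breaks. The starting material is `[NH2:5][CH2:6][O:8][NH2:7]`, a chain in which the methylene carbon C6 holds the amine nitrogen N5 on one side and the oxygen O8 on the other, and O8 in turn holds the second nitrogen N7. In labelled form the change is `[NH2:7][O:8][CH2:6][NH2:5]>>[H]/[N:7]=[O+:8]/[CH2-:6].[NH3:5]`. The hydrogen H7 leaves N7 and goes to N5, and N5 departs from C6 with it as ammonia, `[NH3:5]`. What stays is the three-atom fragment `[H]/[N:7]=[O+:8]/[CH2-:6]`, drawn with a positive charge on O8, a negative charge on C6 and a double bond between N7 and O8. At the saddle point the reacting atoms H7, N7, O8, C6 and N5 form a ring of five atoms, so the hydrogen is handed across the chain while the amine end comes off.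

A neutral chain goes in, and ammonia plus a fragment drawn with separated charges comes out. How high is the barrier for such a step, and how does the number move when the same structures are given to another functional with another basis set?

A word on conventions comes next: what follows is electronic energy at B3LYP-D3(BJ)/def2-SVP in the gas phase wherever nothing else is named, with each barrier counted from the minimum at the reactant end of the path. On its own geometries the calculation gives a 56.2 kcal/mol barrier in electronic energy above the minimum at the reactant end of the path at B3LYP-D3(BJ)/def2-SVP in the gas phase. The products lie at a reaction energy of 48.1 kcal/mol in electronic energy between the minima at the two ends of the path at B3LYP-D3(BJ)/def2-SVP in the gas phase.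

Now the two other functionals, one at a time. For the same step the calculation gives a 61.2 kcal/mol barrier in electronic energy above the minimum at the reactant end of the path at M06-2X/def2-TZVP//B3LYP-D3(BJ)/def2-SVP in the gas phase. Set against the starting value, going from B3LYP-D3(BJ)/def2-SVP to M06-2X/def2-TZVP//B3LYP-D3(BJ)/def2-SVP, in electronic energy in the gas phase, raises the barrier, counted from the minimum at the reactant end of the path, by 5.0 kcal/mol. The calculation also gives a reaction energy of 55.1 kcal/mol in electronic energy between the minima at the two ends of the path at M06-2X/def2-TZVP//B3LYP-D3(BJ)/def2-SVP in the gas phase.

What does the third functional make of the barrier? The calculation gives a 59.8 kcal/mol barrier in electronic energy above the minimum at the reactant end of the path at ωB97M-V/def2-TZVP//B3LYP-D3(BJ)/def2-SVP in the gas phase. Here going from B3LYP-D3(BJ)/def2-SVP to ωB97M-V/def2-TZVP//B3LYP-D3(BJ)/def2-SVP, in electronic energy in the gas phase, raises the barrier, counted from the minimum at the reactant end of the path, by 3.6 kcal/mol. For the products the calculation gives a reaction energy of 54.3 kcal/mol in electronic energy between the minima at the two ends of the path at ωB97M-V/def2-TZVP//B3LYP-D3(BJ)/def2-SVP in the gas phase.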